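How far does the barrier of this fragmentation shift between two kinds of calculation, and what may I allow for on the next step of its kind?

Start with what sits at the reacting atoms in the reaction as drawn, `C#C[CH:8]([CH:7]=C)[NH:2][CH:9]=O>>C=[CH:7][CH:9]=O.[H]/[N:2]=[CH:8]\C#C`: C8 carries a hydrogen, an ethynyl group, the vinyl group attached through C7, and N2, while N2 carries a hydrogen and the formyl group whose carbon is C9. This step is classed by the bonds that change in it: a carbon-carbon bond forms, a carbon-carbon bond breaks, a carbon-nitrogen bond breaks and a carbon-nitrogen single bond becomes a double bond; the other members are steps that start from one molecule, taken from two public data sets and computed anew, that share this pattern. The class takes in which changing bonds share an atom and leaves out all else in a structure; in size the members go up to 10 non-hydrogen atoms.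

The reactant, `C#C[CH:8]([CH:7]=C)[NH:2][CH:9]=O`, is a formamide, and C8, the carbon on its nitrogen, is both allylic and propargylic. Two bonds break in this step, C7-C8 and C9-N2, which splits the molecule into two. C9-C7 forms, which hands the vinyl group from C8 to the formyl carbon, and C8-N2 rises to a double bond. At the saddle point the reacting atoms C7, C8, N2 and C9 form a ring of four atoms. The two new molecules are `C=[CH:7][CH:9]=O`, propenal, with C9 now an aldehyde carbon bearing the vinyl group, and `[H]/[N:2]=[CH:8]\C#C`, an imine whose carbon C8 has the ethynyl group and whose nitrogen N2 has one hydrogen.

On geometries from B3LYP-D3(BJ)/def2-SVP throughout: electronic energies in the gas phase, with barriers from the minimum at the reactant end of the path. 92.0 kcal/mol at B3LYP/def2-SVP, 91.5 kcal/mol at B3LYP-D3(BJ)/def2-SVP: this step's barrier moves by -0.5 kcal/mol between the two. For that change the class's median is -0.6 kcal/mol over 162 steps computed alike; eight of ten lie between -1.7 kcal/mol and +0.2 kcal/mol; this step lies inside that span. The class moves by -0.6 kcal/mol in the median, by less than its allowance; on a single step the median may help or not; what carries over to a next step computed alike is the barrier at B3LYP/def2-SVP plus the class's median, with an allowance of 1.1 kcal/mol, as an estimate of the barrier at B3LYP-D3(BJ)/def2-SVP: the sum lay that near in eight of ten or more of the steps counted. Taken as it is, this step's barrier at B3LYP/def2-SVP misses the one at B3LYP-D3(BJ)/def2-SVP by 0.5 kcal/mol; with the median added it reads 91.4 kcal/mol and misses by 0.1 kcal/mol: within the allowance. This step is one of the 162 steps counted.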